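I begin with the structures: `Cc1cn([C@H]2C=C[C@](CO)([C:2]#[CH:4])S2)c(=O)[nH]c1=O.C1CCC([N:8]=[N+:5]=[N-:9])CC1>>Cc1cn([C@H]2C=C[C@](CO)([c:2]3[cH:4][n:9][n:5][n:8]3C3CCCCC3)S2)c(=O)[nH]c1=O`. The forecaster thought that neither partner was strongly activated. The forecaster had the structures, the bonds that change, the method and what was asked, and no number. The reaction is a cycloaddition of an azide to a terminal alkyne that gives the 1,5-triazole.

I read the labels. C4 is the terminal alkyne carbon and carries the hydrogen. C2 is the other alkyne carbon. It sits on a ring carbon that also bears sulfur and the hydroxymethyl group. N8 carries the cyclohexyl group. N9 is the far end of the azide. C4-N9 forms. C2-N8 forms.

Now the forecaster's thinking on the barrier. The forecaster reasoned that the alkyne had no conjugating acceptor. It reasoned that the azide was a simple alkyl azide. The forecaster expected the main cost to be bending both partners. The azide would lose much of its linearity. The alkyne would bend at both carbons. Two further effects should raise the barrier somewhat. The cyclohexyl group would come close to the quaternary centre. Contacts of the azide with the hydroxyl or the nucleobase should be partly lost at the saddle point.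

Next, the forecaster's thinking on the forming bonds. C4-N9 should advance further, since it joins the two terminal atoms. C2-N8 should be the longer bond, since it joins the quaternary-substituted carbon to the alkylated nitrogen.

I commit to nothing of my own here. I turn to the calculation.

The neural network potential OrbMol v2 yielded both geometries and energies. The potential imitates ωB97M-V/def2-TZVPD. Energies and geometries both carry a correction from a small network taught on related steps at the potential's target DFT level. Barriers count from the complex of both partners, in gas-phase electronic energy.

I take the overall energy of the step. The two sides differ by a reaction energy that comes to -70.5 kcal/mol from the first minimum to the last.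

How high is the saddle point? The calculation finds a barrier of 23.1 kcal/mol. The blind forecast of 26.0 kcal/mol for the barrier turned out 2.9 kcal/mol too high. The start is one located arrangement of the partners, in one conformer, which need not be the lowest.

Now I look at the bonds in the one picture of the saddle point. GFN2-xTB provided charges and Wiberg bond orders.

I begin with the two new contacts. The transition state has C4-N9 with a bond order of 0.31 at the transition state and C2-N8 with a bond order of 0.23.

I go to the alkyne carbons next. This pair shows C4-C2 with a bond order of 2.56.

Then the azide chain. Its two nitrogen-nitrogen bonds come out as N8-N5 with a bond order of 1.50 and N5-N9 with a bond order of 2.02.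

Now the distances. I want the product for scale. The product has C4-N9 of length 1.35 Å at the product end and a C2-N8 distance of 1.35 Å in the path's last minimum.

I go back to the saddle point and take C4 and N9. The optimised structure shows a C4-N9 separation of 2.06 Å in the transition structure. The forecast of 2.02 Å for C4-N9 ended up 0.04 Å too short.

One pair remains, C2 and N8. The computed structure has C2-N8 measuring 2.18 Å at the saddle. The forecast of 2.27 Å for C2-N8 lay 0.09 Å too long.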